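Look at the drawing first: `c12C(OCCn1c(=O)[c:8](c(C(NCc1ccc(F)cc1)=O)n2)[O-:7])(C)C.C([CH2:5][Br:6])=C>>n1c([c:8](c(n2CCOC(C)(c12)C)=O)[O:7][CH2:5]C=C)C(NCc1ccc(cc1)F)=O.[Br-:6]`. The substrate is built on a six-membered ring holding two nitrogens, with a second ring fused to it that bears two methyl groups. O7 carries the negative charge and sits on ring carbon C8. C8 is flanked by the ring carbonyl and by the ring carbon that carries the amide, whose nitrogen holds a fluorobenzyl group. On the other partner, C5 is a methylene bearing Br6, and it sits next to the vinyl group. Two bonds are at stake: O7-C5 forms and C5-Br6 breaks.

The drawing shows a halide displacement at carbon by an aryloxide.

The forecaster reasoned that O7 would be a weak nucleophile for an oxyanion, its charge spread into the ring and, it mistakenly thought, into the ring carbonyl (that carbonyl is cross-conjugated, and the one that can share the charge is the side-chain amide's). It reasoned that committing O7 to C5 would cost part of that spreading and raise the barrier. The forecaster expected two features to pull the other way: overlap of the vinyl group with the breaking and forming bonds, and bromide as a good leaving group. The forecaster judged the height of the barrier from that balance. The forecaster expected a weakly basic oxygen and a near-balanced driving force to give a roughly central transition state, slightly late. It guessed a length for each of the two bonds from that picture.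

For the bond that has to break, the calculation yields C5-Br6 of length 1.99 Å at the start of the path. The saddle point shows an O7-C5 separation of 1.98 Å and C5-Br6 at 2.57 Å at the transition state. For the finished bond, the optimised structure has O7-C5 at 1.46 Å at the path's end. On the forming bond, the blind forecast of 2.00 Å for O7-C5 at the saddle point is 0.02 Å longer than the calculated value. The guess of 2.40 Å for C5-Br6 is 0.17 Å shorter than the calculated value.

GFN2-xTB yielded charges and Wiberg bond orders. The two reacting bonds show an O7-C5 bond order of 0.32 at the saddle point and a C5-Br6 bond order of 0.41. Beside them, the ring side of O7 shows a C8-O7 bond order of 1.40.

Which partner gives electrons? The substrate has given up charge at the transition state, and the allyl bromide has taken up charge at the saddle point.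

Now the height of the step. Structures and energies were produced by a neural network potential, OrbMol v2. The zero is the two partners' complex, with gas-phase electronic energy, save where noted. The climb comes out as a 15.4 kcal/mol barrier. The blind guess of 16.0 kcal/mol for the barrier lies 0.6 kcal/mol over the calculated value. One starting conformer underlies the barrier. The potential approximates ωB97M-V/def2-TZVPD.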